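`CC(=O)[C@:5]1(C(F)(F)F)[CH2:8][C:7](=O)[O:4]1`

How high is the climb when this four-membered ring comes apart, and which of its bonds should I watch?

Let us take it slowly, and start with what sits where, because the drawing already tells you a good deal. C5 is a ring carbon, and it carries two groups: an acetyl group and a trifluoromethyl group. It is also bonded to the ring oxygen, O4. Its other ring neighbour is C8, a methylene carbon. C8 is bonded to C7, and C7 is a carbonyl carbon that closes the ring back to O4. The ring as drawn has four atoms. Sketch it as you read, and then compare your sketch with the reaction as drawn: `CC(=O)[C@:5]1(C(F)(F)F)[CH2:8][C:7](=O)[O:4]1>>CC(=O)[C:5](C(F)(F)F)=[CH2:8].O=[C:7]=[O:4]`. As drawn, from left to right, this step is a loss of carbon dioxide from a beta-lactone ([2+2] cycloreversion to an alkene).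

Now read across the arrow. Two bonds break: C8-C7 and C5-O4. C8-C5 rises to a double bond, and O4-C7 rises to a double bond. That means all four bonds of the ring take part. The acetyl group and the trifluoromethyl group stay on C5 in the drawing, and C7 leaves with O4 and its own carbonyl oxygen as carbon dioxide.

What would somebody say who had only these drawings? Here is how a forecaster would go about it. The forecaster reasoned that C5-O4 would stretch first and that C8-C7 would lag, since the ring oxygen should be the better leaving partner. The forecaster thought that the acetyl group could spread developing charge or radical character at C5 through its carbonyl. It reasoned that the trifluoromethyl group should resist positive character at C5 and should raise the barrier somewhat, and it expected C5-O4 to keep the lead all the same. The forecaster expected one smooth rise and fall of energy, with a single stage and a single transition state. The forecaster judged that the transition state would be central. The forecaster guessed a figure for the barrier from other cycloreversions of four-membered rings.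

Keep those ideas at hand while we walk along the path. We need two conventions for the numbers. The level is B3LYP-D3(BJ)/def2-SVP in the gas phase and the energies are given in electronic energy, unless something else is named; a barrier is counted from the minimum at the reactant end of the path. For the bonds, charges are IAO charges and bond orders are Wiberg bond orders in the IAO basis.

What do the two breaking bonds look like at a point on the climb? At 25% of the stretch of the path in which the bonds change the electronic energy at B3LYP-D3(BJ)/def2-SVP in the gas phase is 24.9 kcal/mol above the minimum at the reactant end of the path, with C8-C7 at 1.58 Å (bond order 0.88), C5-O4 at 1.87 Å (0.67).

Where, then, is the top? The transition state lies at 58% of the stretch of the path in which the bonds change. And how do the atoms stand at that top? At 58% of the stretch of the path in which the bonds change the electronic energy at B3LYP-D3(BJ)/def2-SVP in the gas phase is 41.5 kcal/mol above the minimum at the reactant end of the path, with C8-C7 at 1.82 Å (bond order 0.51), C5-O4 at 2.09 Å (0.22).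

Next comes the height of that top, which was your first question. The calculation gives a 41.5 kcal/mol barrier in electronic energy above the minimum at the reactant end of the path at B3LYP-D3(BJ)/def2-SVP in the gas phase. Beside it stands a 47.9 kcal/mol barrier in electronic energy above the minimum at the reactant end of the path at ωB97M-V/def2-TZVP//B3LYP-D3(BJ)/def2-SVP in the gas phase. The blind forecast of 40.0 kcal/mol for the barrier in electronic energy above the minimum at the reactant end of the path at B3LYP-D3(BJ)/def2-SVP in the gas phase came out 1.5 kcal/mol too low, which counts as a hit. For the place of the saddle point, the blind forecast that the transition state would be central does not hold: judged by how far the bond changes have come, the transition state is late. The forecast that the path would run in one stage holds: along the path the bonds change in one stage.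

Your second question was about the bonds themselves. Do the two breaking bonds change together or one after the other? C5-O4 is half changed at 43% of the stretch of the path in which the bonds change, and C8-C7 is half changed at 60% of that stretch. At the transition state, C8-C7 is less advanced than C5-O4. The blind forecast that C5-O4 would change before C8-C7 along the path has the numbers leaning in its favour: they put C5-O4 ahead, though not by enough on every measure for a firm call.

Past the top, keep your eye on the same two bonds, and compare their lengths and bond orders with the ones you have just seen. At 94% of the stretch of the path in which the bonds change the electronic energy at B3LYP-D3(BJ)/def2-SVP in the gas phase is 19.0 kcal/mol above the minimum at the reactant end of the path, with C8-C7 at 2.16 Å (bond order 0.10), C5-O4 at 2.26 Å (0.02). At 94% of that stretch the path is not yet at its end: the energy there lies 36.8 kcal/mol above the minimum at the product end of the path. The whole step shows a -17.8 kcal/mol reaction energy in electronic energy between the minima at the two ends of the path at B3LYP-D3(BJ)/def2-SVP in the gas phase.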